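Before any number, I look at what is drawn. The ethyl member is `CC[C:6](C(=O)OC)=[N+:2]=[N-:3].N#CC[C:4]#[CH:7]>>CC[C@:6]1(C(=O)OC)[N:2]=[N:3][C:4](CC#N)=[CH:7]1`. The diazo carbon C6 carries an ester group and an ethyl group, and N3 is the end nitrogen. The alkyne partner has a terminal carbon C7 and an inner carbon C4, and C4 carries a cyanomethyl arm. Two bonds form, C6-C7 and N3-C4, and they close a five-membered ring. C6-N2 drops to a single bond, and the triple bond C7-C4 ends up as a ring double bond. The methylsulfonyl member is `COC(=O)[C:6](S(C)(=O)=O)=[N+:2]=[N-:3].N#CC[C:4]#[CH:7]>>COC(=O)[C@@:6]1(S(C)(=O)=O)[N:2]=[N:3][C:4](CC#N)=[CH:7]1`. Ester and alkyne stay as they were; the one change is the ethyl group on C6, replaced by a methylsulfonyl group. It sits directly on an atom that gains a bond.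

The forecaster reasoned that the cyanomethyl arm would leave the alkyne only mildly electron poor. It reasoned that C6 would act as the nucleophilic end and C7 as the electrophilic end. With ethyl on C6, that carbon should stay a reasonably good nucleophile. A methylsulfonyl group would put a second strong acceptor on C6 and should pull its occupied orbital down. C6 would then be a poor nucleophile toward C7. The alkyne was thought to be not electron rich enough to profit from the opposite pairing. The forecaster thought that the methylsulfonyl diazo compound would have to bend further on its way to the transition state. The forecaster concluded that the ethyl member would have the lower barrier and guessed at the size of the gap.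

What follows is electronic energy at ωB97M-V/def2-TZVP on geometries from B3LYP-D3(BJ)/def2-SVP in the gas phase, with each barrier counted from the separated molecules, wherever nothing else is named. On the order of the two: the blind forecast that the ethyl member would have the lower barrier holds: the barrier in electronic energy above the separated molecules at ωB97M-V/def2-TZVP//B3LYP-D3(BJ)/def2-SVP in the gas phase for the methylsulfonyl member, 20.2 kcal/mol, is higher than that for the ethyl member, 15.3 kcal/mol. The blind forecast of 3.0 kcal/mol for the gap by which the ethyl member would lie below the other, both barriers taken in electronic energy above the separated molecules at ωB97M-V/def2-TZVP//B3LYP-D3(BJ)/def2-SVP in the gas phase, came out 1.9 kcal/mol too small, which counts as a hit. Across the pair, the calculation finds that the barrier in electronic energy above the separated molecules at ωB97M-V/def2-TZVP//B3LYP-D3(BJ)/def2-SVP in the gas phase of the ethyl member lies 4.9 kcal/mol below that of the methylsulfonyl member.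

By bond order is meant the Wiberg bond order in the IAO basis, by charge the IAO charge, at B3LYP-D3(BJ)/def2-SVP. What do the two transition states look like? The transition state is early in both members. Turning to the forming bonds and the alkyne carbons, the two members are about the same in the share of its change in bond order that C6-C7 has made, the share of its change in bond order that N3-C4 has made, the charge on C7 and the charge on C4, all at the transition state.

C6 carries the group that was changed, and it is the next atom to look at. At that carbon the calculation shows that the charge on C6 at the transition state of the ethyl member, -0.01 e, is more positive than that at the transition state of the methylsulfonyl member, -0.25 e. N3 is the other diazo atom that gains a bond. There, the charge on N3 at the transition state of the ethyl member, -0.08 e, is more negative than that at the transition state of the methylsulfonyl member, -0.04 e.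

And which charge at the transition state goes along with the barrier here?

In this pair the lower barrier in electronic energy above the separated molecules at ωB97M-V/def2-TZVP//B3LYP-D3(BJ)/def2-SVP in the gas phase goes with the more negative charge on N3 at the transition state.

The ring-closed product comes next. The reaction energy in electronic energy between the separate, relaxed molecules of the two sides at ωB97M-V/def2-TZVP//B3LYP-D3(BJ)/def2-SVP in the gas phase for the ethyl member, -52.3 kcal/mol, is lower than that for the methylsulfonyl member, -50.5 kcal/mol. For a second reading of the barriers, the barrier in electronic energy above the separated molecules at B3LYP-D3(BJ)/def2-SVP in the gas phase for the methylsulfonyl member, 14.3 kcal/mol, is higher than that for the ethyl member, 11.7 kcal/mol.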